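`CO[C:9]1=[CH:1][CH:6]=[CH:4][C@@H:7]1[SiH:8](C)C`

Look for two bonds, Si8-C4 to be made and Si8-C7 to be broken, in this reaction: `CO[C:9]1=[CH:1][CH:6]=[CH:4][C@@H:7]1[SiH:8](C)C>>CO[C:9]1=[CH:7][C@@H:4]([SiH:8](C)C)[CH:6]=[CH:1]1`. The step drawn here, read from left to right, is a [1,5]-sigmatropic shift of a silyl group around a cyclopentadiene ring.

What is the molecule on the left? Read round its ring and you meet five carbons: C9, C1, C6, C4 and C7. C9 carries a methoxy group and is double-bonded to C1. C6 is double-bonded to C4, and a single bond joins C1 to C6. C7 closes the ring between C4 and C9. It is the one saturated ring carbon, with one hydrogen and a dimethylsilyl group on it. Si8 is the silicon of that group, and it carries two methyl groups and one hydrogen.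

And the molecule on the right? You find the same five ring carbons, the same methoxy group on C9 and the same dimethylsilyl group, now on C4. C4 is the saturated ring carbon here, with one hydrogen of its own. The double bonds now join C9 to C7 and C6 to C1, and a single bond joins C1 to C9.

Where does the silicon go? It goes from C7 to C4, its neighbour in the ring. Si8-C7 breaks and Si8-C4 forms, while Si8 keeps its two methyl groups and its hydrogen.

What happens in the ring? Four ring bonds change order as drawn. C7-C9 rises to a double bond, and C6-C1 rises to a double bond. C4-C6 drops to a single bond, and C1-C9 drops to a single bond.

What do you find at the reacting atoms? C7, the carbon that Si8 leaves, carries one hydrogen and stands next to C9 with its methoxy group. It ends as a ring carbon with that one hydrogen, double-bonded to C9. C4, the carbon that Si8 reaches, also carries one hydrogen and starts out double-bonded to C6. In the reactant, the methoxy-bearing C9 is bonded directly to the silyl-bearing carbon. In the product, C7 stands between C9 and the silyl-bearing C4. C1 and C6 each carry one hydrogen in both molecules.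

At B3LYP-D3(BJ)/def2-SVP in the gas phase: electronic energies, counted from the minimum at the reactant end of the path; a bond's progress is the share made of its change in Wiberg bond order between the path's two ends. The step has a barrier of 14.6 kcal/mol and a reaction energy of -2.4 kcal/mol. The saddle point has Si8-C4 at 2.18 Å (bond order 0.39) and Si8-C7 at 2.15 Å (bond order 0.43). There the two forming and breaking bonds have come 47% of their way on the mean; in its class, 152 steps computed alike, the median is 51% and eight of ten lie between 49% and 54%: this step lies under the lower end of that span. Halved at the median of their reaction energies, +1.4 kcal/mol, these steps show a median of 50% at the saddle points of the half with the lower reaction energies and of 52% in the other half: in this class the bonds have come less far at the saddle points of the steps with the lower reaction energies; this step is of the half with the lower reaction energies. Beside two other classes computed alike, from the most downhill on, each with its median reaction energy and the median of how far the bonds have come at its saddle points: 165 steps of the kind a Curtius rearrangement: -47.7 kcal/mol, 35%; 97 steps of the kind a transfer of two hydrogens from an amine borane to a carbonyl group: -15.3 kcal/mol, 38%; this step's own class, 152 steps: +1.4 kcal/mol, 51%. On a next step of this step's class allow for 3 points to either side of the class's median: eight of ten or more of its steps lie within that; less far the lower that next step's reaction energy. At the more reliable ωB97M-V/def2-TZVP the median reaction energy for the Curtius rearrangement would be about -56 kcal/mol in place of -47.7 kcal/mol.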